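Which bonds have to be made and which broken, by atom label, in `CC(C)Oc1cc[c:5]([O:7][C:9](C)=[S:2])cc1>>CC(C)Oc1cc[c:5]([S:2][C:9](C)=[O:7])cc1`?

The step drawn here, read from left to right, is a 1,3 shift of an aryl group from oxygen to sulfur in O-aryl thiono compounds.

On the product side the new bond is C5-S2, between a ring carbon and sulfur. Gone from that side is C5-O7, the link between that ring carbon and oxygen.

What is the molecule on the left? It is a thioacetate whose ring is held through oxygen: C9 bears a methyl group, a double bond to S2 and a single bond to O7, and O7 is bonded to the ring at C5.

And the molecule on the right? It is a thioacetate whose ring is held through sulfur: C9 bears a methyl group, a double bond to O7 and a single bond to S2, and S2 is bonded to the ring at C5. As drawn, O7-C9 rises to a double bond and C9-S2 drops to a single bond.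

What else sits at the reacting atoms? C5 belongs to a benzene ring and is flanked by two ring carbons that each carry a hydrogen. Para to C5, the ring bears an isopropoxy group.

Reaction energies are differences between the reactant and the product, each at its lowest located minimum; the energies are electronic, in the gas phase; one set of geometries, optimised at B3LYP-D3(BJ)/def2-SVP, serves both levels.

For this step the calculation gives a reaction energy of -11.8 kcal/mol at B3LYP-D3(BJ)/def2-SVP and of -14.3 kcal/mol at B3LYP-D3(BJ)/def2-TZVP: the reaction energy shifts by -2.5 kcal/mol.

Over 253 counted steps of this class, the median shift is -2.4 kcal/mol, with eight of ten between -2.9 kcal/mol and -2.2 kcal/mol; this step, one of those counted, lies inside that span.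

As to a further step of the class, the class's rule gives that step's reaction energy at B3LYP-D3(BJ)/def2-TZVP as the one at B3LYP-D3(BJ)/def2-SVP less 2.4 kcal/mol, with a margin of 0.5 kcal/mol, that span's farthest reach from its median; it is the shift's spread that the margin measures: how near either level comes to the true value is another matter.

Worked on this step, -11.8 kcal/mol less 2.4 kcal/mol makes -14.2 kcal/mol, where B3LYP-D3(BJ)/def2-TZVP gives -14.3 kcal/mol; the difference, 0.1 kcal/mol, is inside the margin; taken over unchanged, the value at B3LYP-D3(BJ)/def2-SVP would lie 2.5 kcal/mol from the one at B3LYP-D3(BJ)/def2-TZVP.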